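Start with the ylide, `[CH3:5][CH2:6][N+:4](C)(C)[CH-:3][c:2]1ccccn1`. N4 bears the formal positive charge and four carbon groups: two methyl groups, an ethyl group bonded through C6, and C3. C3, right next to it, bears the formal negative charge, a single hydrogen, and a pyridine ring bonded through C2, the ring carbon beside the ring nitrogen. The ethyl group ends in C5, a carbon with three hydrogens, H5 among them, and C6 between C5 and N4 bears two hydrogens.

Drawn with labels: `C[N+:4](C)([CH2:6][CH3:5])[CH-:3][c:2]1ccccn1>>[CH2:5]=[CH2:6].C[N:4](C)[CH2:3][c:2]1ccccn1`.

As drawn, from left to right, this step is an alpha',beta elimination of a free ammonium ylide over five centres, the ylide carbon taking the beta hydrogen, giving an alkene and a tertiary amine.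

As drawn, the reacting atoms make an unbranched chain: C3, N4, C6, C5, H5. H5-C5 breaks and H5-C3 forms. C6-N4 breaks as well. C5-C6 rises to a double bond. The products are ethene, `[CH2:5]=[CH2:6]`, made of C5 and C6 with two hydrogens on each, and the neutral amine `C[N:4](C)[CH2:3][c:2]1ccccn1`. In the amine, N4 now bears three carbon groups and no formal charge, and C3 is now a methylene carbon with the former H5 as its new hydrogen.

The two barriers told here count from the reactant at its lowest located minimum; in this class one molecule passes through the saddle point; all at B3LYP-D3(BJ)/def2-SVP, geometries and harmonic frequencies too, as an ideal gas at 298.15 K and 1 atm. Three terms lead from the electronic barrier to the free energy of activation: zero-point energy, thermal enthalpy, and minus the temperature times the entropy, each as a change. This step shows 17.4 kcal/mol as electronic barrier and 13.2 kcal/mol in free energy, hence a correction of -4.2 kcal/mol. A median correction of -2.9 kcal/mol comes from 35 counted steps of the class; the range -4.2 kcal/mol to -1.5 kcal/mol covers four of five; the step told here lies at the lower end of that range. Take 2.9 kcal/mol off a further step's electronic barrier to estimate its barrier in free energy; of the class's counted steps at least four in five lay within the margin, 1.4 kcal/mol. Here: 17.4 kcal/mol less 2.9 kcal/mol leaves 14.5 kcal/mol, against 13.2 kcal/mol computed: 1.3 kcal/mol apart, inside the margin.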